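Question: for the step `[H]/N=C\[C:3]1([NH:9]N)[NH:1][CH:8]1N>>[H]/N=C\[C:3](=[N:1]\[H])[CH:8](N)[NH:9]N`, how high is the barrier, and how does the number depend on the level at which the energy is taken?

Answer. Start with the reactant `[H]/N=C\[C:3]1([NH:9]N)[NH:1][CH:8]1N`. It holds a ring of three atoms, made of C3, N1 and C8. C3 is the ring carbon with no hydrogen of its own. It bears two groups outside the ring: the hydrazino group, bound through N9, and the carbon of an imine side chain. C8 bears an amino group and one hydrogen, and N1 bears one hydrogen. In the product `[H]/N=C\[C:3](=[N:1]\[H])[CH:8](N)[NH:9]N` the small ring is gone, and N9 with its terminal amino group stands on C8.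

The bonds can be read off from this comparison. C8-N9 forms. C8-N1 breaks, which opens the ring. N9-C3 breaks, which frees the hydrazino group from its old carbon. C3-N1 rises to a double bond, so that the product carries two imine groups on neighbouring carbons, while C8 keeps its amino group. The hydrazino group thus moves from one carbon to the next, and N1 stays with C3 alone. At the saddle point the reacting atoms C3, N1, C8 and N9 form a ring of four atoms.

What does such a shift cost, and does the product lie below the reactant? A convention comes before the energies: unless something else is named, an energy here is an electronic energy at B3LYP-D3(BJ)/def2-SVP in the gas phase, and a barrier is counted from the minimum at the reactant end of the path. The saddle point and the minima on both sides of it were optimised at B3LYP-D3(BJ)/def2-SVP; every other level named below is a single point on those geometries. At the geometry's own level the calculation finds a 48.3 kcal/mol barrier in electronic energy above the minimum at the reactant end of the path at B3LYP-D3(BJ)/def2-SVP in the gas phase. The step ends with a reaction energy in electronic energy between the minima at the two ends of the path at B3LYP-D3(BJ)/def2-SVP in the gas phase that comes to -8.9 kcal/mol.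

How does the barrier come out at the other levels? Take the one without the D3(BJ) term to begin with: in electronic energy in the gas phase, the change from B3LYP-D3(BJ)/def2-SVP to B3LYP/def2-SVP//B3LYP-D3(BJ)/def2-SVP moves the barrier, counted from the minimum at the reactant end of the path, by 0.4 kcal/mol, which counts as about the same. The step has there a reaction energy in electronic energy between the minima at the two ends of the path at B3LYP/def2-SVP//B3LYP-D3(BJ)/def2-SVP in the gas phase that comes to -8.3 kcal/mol.

Next come the two levels with the other basis set. For the one, in electronic energy in the gas phase, the change from B3LYP-D3(BJ)/def2-SVP to M06-2X/def2-TZVP//B3LYP-D3(BJ)/def2-SVP raises the barrier, counted from the minimum at the reactant end of the path, by 6.0 kcal/mol. Its energy balance is a reaction energy in electronic energy between the minima at the two ends of the path at M06-2X/def2-TZVP//B3LYP-D3(BJ)/def2-SVP in the gas phase that comes to -5.4 kcal/mol. For the other, in electronic energy in the gas phase, the change from B3LYP-D3(BJ)/def2-SVP to ωB97M-V/def2-TZVP//B3LYP-D3(BJ)/def2-SVP raises the barrier, counted from the minimum at the reactant end of the path, by 3.3 kcal/mol. The two ends of the path are there separated by a reaction energy in electronic energy between the minima at the two ends of the path at ωB97M-V/def2-TZVP//B3LYP-D3(BJ)/def2-SVP in the gas phase that comes to -7.1 kcal/mol.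

Side by side, as the answer to the question, the barrier in electronic energy above the minimum at the reactant end of the path in the gas phase, always with the saddle point and the minima on both sides as optimised at B3LYP-D3(BJ)/def2-SVP, comes to 48.3 kcal/mol at B3LYP-D3(BJ)/def2-SVP, 48.7 kcal/mol at B3LYP/def2-SVP, 54.4 kcal/mol at M06-2X/def2-TZVP and 51.6 kcal/mol at ωB97M-V/def2-TZVP.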